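`[BH3-:4][NH3+:7].FC(F)[C:9](c1ccccc1Cl)=[O:6]`

Both reactions set ammonia borane, `[BH3-][NH3+]`, beside a ketone whose carbonyl carbon C9 carries a difluoromethyl group and an aryl ring. In `[O:6]=[C:9](c1ccccc1Cl)C(F)F` the ring is 2-chlorophenyl, with the chlorine ortho to the ring carbon bonded to C9. In `COc1cccc(C(=O)C(F)F)c1` the ring is 3-methoxyphenyl, with the methoxy group meta to that ring carbon. The reaction as drawn for the 2-chlorophenyl member is `[BH3-:4][NH3+:7].FC(F)[C:9](c1ccccc1Cl)=[O:6]>>[BH2:4][NH2:7].FC(F)[C@H:9](c1ccccc1Cl)[OH:6]`. H4 passes from B4 to C9, and H7 passes from N7 to O6. H7-O6 and H4-C9 form in the same step, while H7-N7 and B4-H4 break. The one change is the aryl group on C9, an atom that gains a bond; the chlorine and the methoxy group sit out on that ring.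

The forecaster reasoned that the barrier would turn on how electrophilic C9 would be and how much charge would build on O6. It reasoned that a meta methoxy group would neither feed electrons to the carbonyl nor pull strongly on it. That ring was thought to behave roughly like plain phenyl. The forecaster expected such a ring to conjugate with the carbonyl and to give up that conjugation as C9 pyramidalized. The forecaster thought that the ortho chlorine would pull electron density from C9 and ease hydride delivery. It thought that the same chlorine would twist the ring out of the carbonyl plane and leave less conjugation to lose. The forecaster concluded that the 2-chlorophenyl member would have the lower barrier, and it guessed the size of the gap.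

Barriers are counted from the separated molecules; unless something else is named they are given in electronic energy, in the gas phase, at ωB97M-V/def2-TZVP//B3LYP-D3(BJ)/def2-SVP. The blind forecast that the 2-chlorophenyl member would have the lower barrier holds: the barrier in electronic energy above the separated molecules at ωB97M-V/def2-TZVP//B3LYP-D3(BJ)/def2-SVP in the gas phase for the 3-methoxyphenyl member, 3.8 kcal/mol, is higher than that for the 2-chlorophenyl member, 1.6 kcal/mol. As for the size of the gap, the blind forecast of 1.5 kcal/mol for the gap by which the 2-chlorophenyl member would lie below the other, both barriers taken in electronic energy above the separated molecules at ωB97M-V/def2-TZVP//B3LYP-D3(BJ)/def2-SVP in the gas phase, came out 0.7 kcal/mol too small, which counts as a hit. In the calculation, the barrier in electronic energy above the separated molecules at ωB97M-V/def2-TZVP//B3LYP-D3(BJ)/def2-SVP in the gas phase of the 3-methoxyphenyl member lies 2.2 kcal/mol above that of the 2-chlorophenyl member.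

What do the two saddle points look like? By bond order is meant the Wiberg bond order in the IAO basis, at B3LYP-D3(BJ)/def2-SVP. Along the path, the transition state is early in both members. The group that varies stands on C9, and the bond to ask about is H4-C9, the one that forms at that atom. At the transition state of the 3-methoxyphenyl member, H7-N7 is less advanced than H4-C9. The hydride H4 leaves B4, and B4-H4 is the bond to ask about then. At the transition state of the 2-chlorophenyl member, B4-H4 is further along than H7-O6, and at the transition state of the 2-chlorophenyl member, H7-N7 is less advanced than B4-H4. For the other aryl group, B4-H4 is further along than H7-O6 at the transition state of the 3-methoxyphenyl member, and B4-H4 is further along than H7-N7 at the transition state of the 3-methoxyphenyl member. H7 is the atom common to H7-N7 and H7-O6. At the transition state of the 3-methoxyphenyl member, H7-O6 and H7-N7 are about equally far along. Across the pair, the two members are about the same in the H7-O6 distance, the H4-C9 distance, the H7-N7 distance, the B4-H4 distance, the mean share of their change in bond order that the four forming and breaking bonds have made and the synchronicity, all at the transition state.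

At the end of the step, the reaction energy in electronic energy between the separate, relaxed molecules of the two sides at ωB97M-V/def2-TZVP//B3LYP-D3(BJ)/def2-SVP in the gas phase for the 2-chlorophenyl member, -30.0 kcal/mol, is lower than that for the 3-methoxyphenyl member, -25.1 kcal/mol. Returning to the barrier, the barrier in electronic energy above the separated molecules at B3LYP-D3(BJ)/def2-SVP in the gas phase for the 2-chlorophenyl member, -5.2 kcal/mol, is lower than that for the 3-methoxyphenyl member, -2.2 kcal/mol.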